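`C[Se@@:1](=[O:5])[C:6](C)(C)[CH2:8]CC(=O)C(F)(F)F>>C[Se:1][OH:5].C[C:6](C)=[CH:8]CC(=O)C(F)(F)F`

`C[Se@:1](=[O:5])[C:6](C)(C)[CH2:8]Cc1ccco1>>C[Se:1][OH:5].C[C:6](C)=[CH:8]Cc1ccco1`

Taken from left to right as drawn, each of the two reactions is a selenoxide syn elimination.

One group is swapped between the two drawings: the trifluoroacetyl member ends its chain in a carbonyl carbon bearing a trifluoromethyl group, and the 2-furyl member ends it in a five-membered ring with one oxygen atom, bonded through the ring carbon next to that oxygen. On the left of each reaction stands one molecule, a selenoxide. Its Se1 carries a methyl group, O5 and C6. C6 has two methyl groups of its own and is joined to C8, a methylene carbon that holds H8. On the right stand two molecules. The small one is alike for both members: Se1 with its methyl group, joined to O5, which now holds the former H8. The other is the carbon chain, with the two methyl groups on C6. The H8-O5 bond is new on the right. The H8-C8 and C6-Se1 bonds are gone, Se1-O5 drops to a single bond, and C8-C6 rises to a double bond. The swapped group sits on none of these atoms. On the left, one methylene carbon lies between it and C8, and on the right that same methylene carbon lies between it and C8, in the chain product.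

Neither the kind of energy nor the medium changes: each number is an electronic reaction energy in the gas phase; either member's reaction energy is a difference between the separate, relaxed molecules of the two sides: right-hand side less left-hand side; the same structures, those optimised at B3LYP-D3(BJ)/def2-SVP, are used at both levels; lower means further towards the negative; at 1.0 kcal/mol or less apart, two reaction energies are too close to call.

For the reaction energy at B3LYP/def2-SVP the calculation returns -6.3 kcal/mol for the trifluoroacetyl member and -9.7 kcal/mol for the 2-furyl member: the 2-furyl member is lower in reaction energy by 3.4 kcal/mol.

Taken at B3LYP-D3(BJ)/def2-SVP, the reaction energy is 2.8 kcal/mol in the trifluoroacetyl member's case and 3.4 kcal/mol in the 2-furyl member's; neither is named as the lower, since 0.6 kcal/mol is too close to call.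

The difference, the 2-furyl member's reaction energy less the trifluoroacetyl member's, is itself a reaction energy: that of a formal exchange, the 2-furyl member's reaction run forwards and the trifluoroacetyl member's run backwards.

On going from B3LYP/def2-SVP to B3LYP-D3(BJ)/def2-SVP the reaction energy of the trifluoroacetyl member shifts by +9.1 kcal/mol, the one of the 2-furyl member by +13.1 kcal/mol; the difference between the two changes by 4.0 kcal/mol, from -3.4 kcal/mol to +0.6 kcal/mol.

For this class the count runs over 76 pairs, which draw on 80 reactions: one reaction energy shifts by 8.4 kcal/mol and a pair's difference by 0.7 kcal/mol (median sizes); in eight pairs out of ten the difference changes by 1.4 kcal/mol at most; a lower member is named at B3LYP/def2-SVP in 55 pairs; at B3LYP-D3(BJ)/def2-SVP that member stays lower in 43, gives way in 2, and the call is too close in 10; this pair was itself counted for the class.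

In the case of one more pair from this class, the difference at B3LYP-D3(BJ)/def2-SVP can be put equal to the one at B3LYP/def2-SVP, a rule that is off by 1.4 kcal/mol or less eight times out of ten; the lower member stays the lower in 43 of 55 pairs that can be ranked; single reaction energies are shifted at least twice as much, 8.4 kcal/mol against 0.7 kcal/mol in the median; whether either level is right in itself, these counts do not say.

In this pair the difference changes by 4.0 kcal/mol, outside the rule's 1.4 kcal/mol; the 2-furyl member lies lower at B3LYP/def2-SVP, while at B3LYP-D3(BJ)/def2-SVP no lower member can be named.

How often such an estimate holds was counted on some computed cases of the class; for further cases it may hold less often.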